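Notes to self, from the drawing: `C[N+:1](=[CH2:9])[N-:7]C(=O)C(F)(F)F.OC[C:6]#[CH:4]>>C[N:1]1[CH2:9][C:6](CO)=[CH:4][N:7]1C(=O)C(F)(F)F`.

In the left-hand molecule, N1 carries a methyl group and the positive formal charge and is double-bonded to C9, a methylene end with two hydrogens. Next to N1 stands N7, with the negative formal charge and a trifluoroacetyl group: the carbonyl carbon of that group sits directly on N7, and a trifluoromethyl group sits on that carbon. In the right-hand molecule, the triple bond runs between C6 and C4. C6 bears the hydroxymethyl group, and C4 is the terminal carbon with one hydrogen.

The step drawn here, read from left to right, is a 1,3-dipolar cycloaddition of an azomethine imine to an alkyne.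

Reading across the arrow, C9-C6 forms and N7-C4 forms. C9-N1 drops to a single bond, and C6-C4 goes from triple to double. On the right of the arrow, C6 holds the hydroxymethyl group and is double-bonded to C4, and C4 is bonded to N7, which still holds the trifluoroacetyl group. N1 keeps its methyl group, and neither nitrogen carries a formal charge there. The drawn product holds a five-membered ring with its two nitrogens adjacent. The carbonyl group and the hydroxyl group take no part in the bonds that change as drawn.

For the numbers from here on, the level is B3LYP-D3(BJ)/def2-SVP in the gas phase, the energies are given in electronic energy and a barrier is counted from the complex of the two partners, unless something else is named. Bond orders are Wiberg bond orders in the IAO basis.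

On the way up, the atoms to watch are C9 and C6, and N7 and C4. The point at 24% of the stretch of the path in which the bonds change has an electronic energy at B3LYP-D3(BJ)/def2-SVP in the gas phase of 10.2 kcal/mol above the complex of the two partners, with 2.35 Å for C9-C6 (bond order 0.19), 2.39 Å for N7-C4 (0.16).

Where does the transition state lie? The transition state lies at 34% of the stretch of the path in which the bonds change.

How high is it? The calculation finds a barrier that comes to 11.3 kcal/mol above the complex of the two partners, in electronic energy at B3LYP-D3(BJ)/def2-SVP in the gas phase. Beside it stands a barrier that comes to 14.5 kcal/mol above the complex of the two partners, in electronic energy at ωB97M-V/def2-TZVP//B3LYP-D3(BJ)/def2-SVP in the gas phase.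

How far have the forming bonds come there? The two forming bonds have made 27% of their change in bond order at the transition state, on average: by that measure (under 40% early, over 60% late) it is early; where it lies on the way, in per cent of the stretch, is another measure. The path runs in one stage.

Now back to C9 and C6, and to N7 and C4, on the other side of the saddle point. The point at 49% of the stretch of the path in which the bonds change has an electronic energy at B3LYP-D3(BJ)/def2-SVP in the gas phase of 7.5 kcal/mol above the complex of the two partners, with 1.94 Å for C9-C6 (bond order 0.58), 2.18 Å for N7-C4 (0.42). At 49% of that stretch the path is not yet at its end: the energy there lies 63.5 kcal/mol above the minimum at the product end of the path. The step comes with a -56.0 kcal/mol reaction energy between the minima at the two ends of the path, in electronic energy at B3LYP-D3(BJ)/def2-SVP in the gas phase.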